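`[Ni:4]([Br:6])([CH2:5][CH2:1]c1c(Cl)cc(NC(C(Nc2ccc(c(Cl)c2)Cl)=O)=O)cc1)<-[P:3](C(C)(C)C)(C(C)(C)C)C(C)(C)C`

The organic partner is an alkyl chain bonded to Ni4 through C5, and its neighbour C1 carries H1 and an aryl ring with an ortho chlorine and, para to C1, an oxalamide arm ending in a dichlorophenyl ring. You asked what this alkyl does on its metal, and the step reads like this: `[Ni:4]([Br:6])([CH2:5][CH2:1]c1c(Cl)cc(NC(C(Nc2ccc(c(Cl)c2)Cl)=O)=O)cc1)<-[P:3](C(C)(C)C)(C(C)(C)C)C(C)(C)C>>[NiH:4]<-1(<-[CH2:5]=[CH:1]1c1ccc(NC(C(Nc2cc(Cl)c(cc2)Cl)=O)=O)cc1Cl)(<-[P:3](C(C)(C)C)(C(C)(C)C)C(C)(C)C)[Br:6]`. What happens here is the loss of a beta hydrogen from a nickel alkyl to the metal. In the starting complex Ni4 carries tri-tert-butylphosphine and bromide. OrbMol v2 (a neural network potential) produced both geometries and energies. In the drawing Ni4-H1 forms, and C1-H1 breaks; C1 joins Ni4 as part of the bound alkene. At the start H1 and C1 are held by Ni4 in an agostic contact that is not drawn.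

The forecaster had the drawing, the kind of step, the method and a note on the starting form, but no number. The forecaster read the starting form as already far along the path, a low-coordinate nickel alkyl with a stretched C1-H1 bond, where little more was needed than sliding H1 onto the metal while C5 and C1 rotated into a side-on alkene. No ligand had to leave and no vacant site had to be paid for, so it judged the barrier small. It took the bulky phosphine to keep the metal low-coordinate, though it counted some strain from the tert-butyl groups around the place where the hydride had to end up, and it took bromide, a weak donor, to leave the metal electrophilic and ready to accept the hydrogen. At C1 it saw the aryl group giving a conjugated, styrene-like alkene that stabilised the final form and slightly weakened C1-H1, with the ortho chlorine adding minor twisting and the distant oxalamide arm a spectator. Against this it set the loss of the side-on hold and the trade of a carbon-hydrogen bond for a nickel-hydrogen bond plus a modest alkene bond, and it concluded that the final form lay slightly uphill, with a late top of the barrier close to it in energy. It pictured the new bond to H1 at that top as nearly complete, slightly longer than in the finished hydride.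

Here is what the calculation found, starting with the hydrogen. Ni4-H1 is 1.60 Å in the starting form, 1.42 Å at the top of the barrier and 1.42 Å in the final form. On Ni4-H1 in the transition structure the forecaster gave 1.49 Å, which is 0.07 Å too long. C1-H1 is 1.21 Å in the starting form. No length is given for C1-H1 in the transition structure, where the method is less certain. Now follow the frame around the metal. Ni4-C1 is 2.11 Å in the starting form. Ni4-C5 goes from 1.89 Å in the starting form to 2.02 Å at the top of the barrier. In the starting form C5-C1 is 1.47 Å, at the top of the barrier 1.39 Å, in the final form 1.36 Å. Ni4-P3 reads 2.25 Å at the top of the barrier, against 2.32 Å in the starting form and 2.19 Å in the final form. Ni4-Br6 moves from 2.31 Å in the starting form to 2.37 Å at the top of the barrier and to 2.39 Å in the final form. At the top of the barrier the angle P3-Ni4-H1 comes to 79°; it is 87° in the starting form and 69° in the final form. On Ni4, C5 lies opposite P3 at the start and the former H1 opposite Br6 at the end; forms with the ligands rearranged were not computed.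

Now the energies. OrbMol v2 imitates ωB97M-V/def2-TZVPD; a small network trained at that level on similar steps corrected the electronic energies. All three points were computed with paired spins, as a singlet. Barriers count from the starting minimum, in gas-phase electronic energy. This step has a barrier that comes to 2.8 kcal/mol. One starting conformer underlies the barrier. On the barrier the forecaster gave 4.5 kcal/mol, which is 1.7 kcal/mol too high. The second minimum sits 1.5 kcal/mol above the first. The forecast of 2.5 kcal/mol for end minus start ended up 1.0 kcal/mol too high. One barrier of the step, forward or back, is near the error of the method. The electronic energies hold no zero-point energy, while a hydrogen moves in this step. The reverse barrier stays below one kcal/mol once zero-point energy is added. Just this step of the cycle was computed.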